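`C[C:3](C)=[CH:1][CH2:8][O:4][S@@:9](C)=O`

Five atoms make up the ring in which the bonds change at the transition state: C3, C1, C8, O4 and S9, labelled in `C[C:3](C)=[CH:1][CH2:8][O:4][S@@:9](C)=O>>C[C:3](C)([CH:1]=[CH2:8])[S@:9](C)(=O)=[O:4]`. As drawn, from left to right, this step is a [2,3] rearrangement of an allyl sulfinate to an allyl sulfone.

Take the left side. O4 stands between C8 and S9, S9 carries a methyl group and a second oxygen, and C8 is a methylene joined to C1. C1 is double-bonded to C3, which bears two methyl groups. On the right side, S9 is bonded to C3 and carries two oxygens and a methyl group. C3-S9 forms and C8-O4 breaks. C1-C8 rises to a double bond, C3-C1 drops to a single bond, and O4-S9 rises to a double bond.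

So much the drawing settles. What it leaves open is a height. How much energy separates the saddle point from the reactant? From which minimum of the reactant does that count begin? Does the figure stay put when the level changes on the same geometries, and what does a continuum around the molecule do to it? Where, in energy, does the step end?

Before any number, the terms need fixing. Unless something else is named, an energy here is an electronic energy at ωB97M-V/def2-TZVP on geometries from B3LYP-D3(BJ)/def2-SVP in the gas phase and a barrier is counted from the reactant at its lowest located minimum. On that footing the calculation gives a barrier that comes to 34.5 kcal/mol in electronic energy above the reactant at its lowest located minimum at ωB97M-V/def2-TZVP//B3LYP-D3(BJ)/def2-SVP in the gas phase.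

What is that starting point worth? One molecule stands on the left of the arrow, so the count begins at a minimum of that molecule. The minimum at the reactant end of the path is a starting point of its own. The same saddle point, counted from there, carries a barrier that comes to 33.4 kcal/mol in electronic energy above the minimum at the reactant end of the path at ωB97M-V/def2-TZVP//B3LYP-D3(BJ)/def2-SVP in the gas phase.

Next comes the level of theory, the question being what each one makes of one saddle point. On the geometries optimised at B3LYP-D3(BJ)/def2-SVP, the saddle point's and those of the minima on both sides, the barrier in electronic energy above the reactant at its lowest located minimum in the gas phase comes to 34.2 kcal/mol at B3LYP-D3(BJ)/def2-SVP, 36.5 kcal/mol at M06-2X/def2-TZVP, 35.9 kcal/mol at PBE0-D3(BJ)/def2-SVP, 34.4 kcal/mol at ωB97X-D/def2-TZVP and 34.5 kcal/mol at ωB97M-V/def2-TZVP. How far does each stand from the level that produced the geometries? Going from B3LYP-D3(BJ)/def2-SVP to M06-2X/def2-TZVP//B3LYP-D3(BJ)/def2-SVP, in electronic energy in the gas phase, raises the barrier, counted from the reactant at its lowest located minimum, by 2.3 kcal/mol. Likewise, going from B3LYP-D3(BJ)/def2-SVP to PBE0-D3(BJ)/def2-SVP//B3LYP-D3(BJ)/def2-SVP, in electronic energy in the gas phase, raises the barrier, counted from the reactant at its lowest located minimum, by 1.7 kcal/mol. One comparison remains, and here going from B3LYP-D3(BJ)/def2-SVP to ωB97X-D/def2-TZVP//B3LYP-D3(BJ)/def2-SVP, in electronic energy in the gas phase, moves the barrier, counted from the reactant at its lowest located minimum, by 0.2 kcal/mol: the two values count as about the same.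

A further question concerns the surroundings of the molecule. For one solvent, two continuum treatments stand side by side: at B3LYP-D3(BJ)/def2-SVP, in electronic energy, a conductor-like polarizable continuum model of acetonitrile in place of the gas phase lowers the barrier, counted from the reactant at its lowest located minimum, by 5.0 kcal/mol, and at B3LYP-D3(BJ)/def2-SVP, in electronic energy, the SMD (solvation model based on density) continuum model of acetonitrile in place of the gas phase lowers the barrier, counted from the reactant at its lowest located minimum, by 3.9 kcal/mol. For the other solvent, at B3LYP-D3(BJ)/def2-SVP, in electronic energy, a conductor-like polarizable continuum model of toluene in place of the gas phase lowers the barrier, counted from the reactant at its lowest located minimum, by 2.7 kcal/mol, and at B3LYP-D3(BJ)/def2-SVP, in electronic energy, the SMD (solvation model based on density) continuum model of toluene in place of the gas phase lowers the barrier, counted from the reactant at its lowest located minimum, by 1.5 kcal/mol.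

Where does the step lead? The step shows a reaction energy that comes to 3.8 kcal/mol in electronic energy between the minima at the two ends of the path at B3LYP-D3(BJ)/def2-SVP in the gas phase. The step has a reaction energy that comes to -9.7 kcal/mol in electronic energy between the minima at the two ends of the path at ωB97M-V/def2-TZVP//B3LYP-D3(BJ)/def2-SVP in the gas phase.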